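`[CH2:7]=[NH+:4][CH2-:3].C[C:5](C)=[CH:9]C1CCC1`

Five atoms make up the ring in which the bonds change: C7, N4 and C3 from one partner, C5 and C9 from the other. The reaction as drawn is `[CH2:7]=[NH+:4][CH2-:3].C[C:5](C)=[CH:9]C1CCC1>>C[C:5]1(C)[CH2:7][NH:4][CH2:3][C@@H:9]1C1CCC1`. The step drawn here, read from left to right, is a 1,3-dipolar cycloaddition of an azomethine ylide to an alkene.

Take the partners in turn. In `[CH2:7]=[NH+:4][CH2-:3]` the nitrogen N4 carries a hydrogen and a positive charge; it stands between C7, a methylene end joined to it by a double bond, and C3, a methylene end with a negative charge. In `C[C:5](C)=[CH:9]C1CCC1` the double bond runs from C5, which holds two methyl groups, to C9, which holds one hydrogen and the cyclobutyl group.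

The labels pair the ends of the two partners. A new bond C7-C5 forms, and a new bond C3-C9 forms. C7-N4 drops to a single bond. C5-C9 drops to a single bond. Every atom of both partners stays in the product `C[C:5]1(C)[CH2:7][NH:4][CH2:3][C@@H:9]1C1CCC1`, a five-membered ring with one nitrogen, the two methyl groups on one carbon and the cyclobutyl group on the next. Both formal charges are gone from the drawn product, and N4 keeps its hydrogen. The calculation follows the exo transition state, with the cyclobutyl group as the reference group.

Two conventions come in here. Energies are given in electronic energy at B3LYP-D3(BJ)/def2-SVP in the gas phase and a barrier is counted from the complex of the two partners, unless something else is named. By bond order is meant the Wiberg bond order in the IAO basis.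

The atoms to watch are C7 and C5 on one side, C3 and C9 on the other. 3% of the way along the stretch of the path in which the bonds change, the electronic energy at B3LYP-D3(BJ)/def2-SVP in the gas phase lies 2.4 kcal/mol above the complex of the two partners; C7-C5 measures 2.86 Å (bond order 0.06), C3-C9 measures 2.88 Å (0.06).

Where along that stretch does the transition state lie? 36% of the stretch of the path in which the bonds change lies before the transition state.

How high is that transition state? The climb comes out as a barrier of 5.2 kcal/mol above the complex of the two partners, in electronic energy at B3LYP-D3(BJ)/def2-SVP in the gas phase. Beside it stands a barrier of 6.6 kcal/mol above the complex of the two partners, in electronic energy at ωB97M-V/def2-TZVP//B3LYP-D3(BJ)/def2-SVP in the gas phase.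

Is this an early or a late transition state? Early or late is judged here by the bond orders: on average the two forming bonds have come 24% of their way at the transition state (early under 40%, late over 60%), which makes it early; the place on the way, in per cent of the stretch, is a second measure. Along the path the bonds change in one stage.

Back to the two new bonds, C7-C5 and C3-C9. 98% of the way along the stretch of the path in which the bonds change, the electronic energy at B3LYP-D3(BJ)/def2-SVP in the gas phase lies 45.5 kcal/mol below the complex of the two partners; C7-C5 measures 1.67 Å (bond order 0.92), C3-C9 measures 1.76 Å (0.91).

The path goes on beyond the point at 98% of that stretch: the energy there is still 12.5 kcal/mol above the minimum at the product end of the path. The calculation gives a -58.0 kcal/mol reaction energy between the minima at the two ends of the path, in electronic energy at B3LYP-D3(BJ)/def2-SVP in the gas phase. B3LYP-D3(BJ)/def2-SVP puts this step's reaction energy too high: on the same geometries ωB97M-V/def2-TZVP gives -66.9 kcal/mol.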